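What can be read off before any calculation? Start with the drawings. In `C/[CH:2]=[S+:5]/[O-:7]` the carbon C2 carries a methyl group and one hydrogen and is double-bonded to S5, and S5 carries O7, which bears the negative formal charge. In `C[C:3]#[C:8]c1ccoc1` the triple bond joins C3, which carries a methyl group, to C8, which carries a furyl ring. The three-atom chain C2, S5, O7 has two ends, and the triple bond has two different carbons. What has to be known is which end meets which carbon.

Two pairings are possible. On path 1, `C/[CH:2]=[S+:5]/[O-:7].C[C:3]#[C:8]c1ccoc1>>C[C@H:2]1[S:5][O:7][C:8](c2ccoc2)=[C:3]1C`, C2-C3 and O7-C8 form, and the product is `CC1=C(c2ccoc2)OS[C@@H]1C`. On path 2, `C/[CH:2]=[S+:5]/[O-:7].C[C:3]#[C:8]c1ccoc1>>C[C@@H:2]1[S:5][O:7][C:3](C)=[C:8]1c1ccoc1`, C2-C8 and O7-C3 form, and the product is `C[C:3]1=[C:8](c2ccoc2)[C@H:2](C)[S:5][O:7]1`. Each product is a five-membered ring of C2, S5, O7 and the two carbons of the former triple bond, with a double bond between C3 and C8. On both paths C2-S5 drops to a single bond. On path 1 the methyl-bearing C3 ends up bonded to C2 and the furyl-bearing C8 to O7; on path 2 the furyl-bearing C8 ends up bonded to C2 and the methyl-bearing C3 to O7.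

What could be said about the barriers from the structures alone? The forecaster reasoned that the furyl ring would polarise the triple bond. It reasoned that C3, remote from the ring, would be the site for a nucleophile, and that charge on C8 could spread into the ring. The forecaster thought that C2 would be the stronger nucleophilic end and would lead the oxygen in an asynchronous transition state. On path 2 the attack of C2 on C8 would leave charge on C3, where the methyl group should give no help. The forecaster expected that path 1 would have the lower barrier. The forecaster thought that the furyl group would direct the addition only modestly, and it guessed a definite gap between the two barriers.

Unless something else is named, an energy here is an electronic energy at ωB97M-V/def2-TZVP on geometries from B3LYP-D3(BJ)/def2-SVP in the gas phase, and a barrier is counted from the separated molecules. The blind forecast that path 1 would have the lower barrier does not hold: the barrier in electronic energy above the separated molecules at ωB97M-V/def2-TZVP//B3LYP-D3(BJ)/def2-SVP in the gas phase on path 2, 21.4 kcal/mol, is lower than that on path 1, 23.3 kcal/mol. On the size of the gap, the blind forecast of 2.5 kcal/mol for the gap by which path 1 would lie below the other, both barriers taken in electronic energy above the separated molecules at ωB97M-V/def2-TZVP//B3LYP-D3(BJ)/def2-SVP in the gas phase, came out 4.4 kcal/mol too large.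

Both transition states have the reacting atoms in a ring of five atoms. Setting the two barriers side by side, the barrier in electronic energy above the separated molecules at ωB97M-V/def2-TZVP//B3LYP-D3(BJ)/def2-SVP in the gas phase of path 2 lies 1.9 kcal/mol below that of path 1, and path 2 is favoured over path 1, of the paths computed. And the two products? The reaction energy in electronic energy between the separate, relaxed molecules of the two sides at ωB97M-V/def2-TZVP//B3LYP-D3(BJ)/def2-SVP in the gas phase on path 1, -49.5 kcal/mol, is higher than that on path 2, -51.4 kcal/mol.

A barrier leaves open what the transition states look like. How far along is each one, and how is the work shared between the two new bonds? Bond orders are Wiberg bond orders in the IAO basis and charges are IAO charges, at B3LYP-D3(BJ)/def2-SVP. The transition state is early in both paths, and the two paths are about the same in the mean share of their change in bond order that the two forming bonds have made and the charge on C2, all at the transition state. One question remains on the bonds: how even is the bond making within each path? The synchronicity at the transition state of path 1, 0.76, is smaller than that at the transition state of path 2, 0.99. On path 2, C2-C8 and O7-C3 are about equally far along at the transition state of path 2.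

Where does the charge sit at these two saddle points? On the oxygen terminus, the charge on O7 at the transition state of path 1, -0.74 e, is more negative than that at the transition state of path 2, -0.70 e. On the carbons of the former triple bond, path 1 shows C3 with a charge of -0.08 e at the transition state of path 1 and C8 with a charge of 0.02 e. Path 2 shows C8 with a charge of -0.12 e at the transition state of path 2 and C3 with a charge of 0.08 e.

And what do the two barriers look like with the method that produced the geometries? The barrier in electronic energy above the separated molecules at B3LYP-D3(BJ)/def2-SVP in the gas phase on path 1, 12.8 kcal/mol, is higher than that on path 2, 11.5 kcal/mol.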